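`C[C@H:3]1[CH:4]=[C:2](c2cc(F)cc(F)c2)[CH2:6][N:8]=[N:5]1`

C3 bears a methyl group and is bonded to N5, while C6 is a methylene carbon bonded to N8. N5 and N8 are joined by a double bond, so the six-membered ring holds two nitrogens side by side. On the far side of the ring, C4 and C2 share the carbon-carbon double bond, and C2 bears a difluorophenyl group. The reaction as drawn is `C[C@H:3]1[CH:4]=[C:2](c2cc(F)cc(F)c2)[CH2:6][N:8]=[N:5]1>>C/[CH:3]=[CH:4]\[C:2](c1cc(F)cc(F)c1)=[CH2:6].[N:8]#[N:5]`. C3-N5 and C6-N8 break, and N8-N5 rises to a triple bond. C3-C4 and C2-C6 rise to double bonds, while C4-C2 drops to a single bond. The step drawn here, read from left to right, is a retro-Diels-Alder loss of dinitrogen from a 3,6-dihydropyridazine to a diene.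

From these structures the forecaster expected the strong triple bond of dinitrogen to supply the driving force. It reasoned that the new diene would add to this by staying conjugated with the aryl ring. The lost carbon-nitrogen single bonds and nitrogen-nitrogen double bond were expected to count against that gain. The forecaster concluded that the step should release energy on balance. For the barrier, the forecaster reasoned that this ring would lose dinitrogen on gentle warming. The climb should therefore lie below that of a ring with carbon in place of both nitrogens. The methyl and aryl groups were expected to help by stabilizing the developing diene. The aryl group should especially ease the partial breaking of C6-N8, because the emerging C2-C6 double bond would be conjugated with it.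

For the energies, what follows is electronic energy at ωB97M-V/def2-TZVP on geometries from B3LYP-D3(BJ)/def2-SVP in the gas phase wherever nothing else is named, with each barrier counted from the reactant at its lowest located minimum. The calculation places the saddle point at a 17.5 kcal/mol barrier in electronic energy above the reactant at its lowest located minimum at ωB97M-V/def2-TZVP//B3LYP-D3(BJ)/def2-SVP in the gas phase. On this climb, the blind forecast of 30.0 kcal/mol for the barrier in electronic energy above the reactant at its lowest located minimum at ωB97M-V/def2-TZVP//B3LYP-D3(BJ)/def2-SVP in the gas phase was 12.5 kcal/mol too high.

Other levels can be applied to the same structures: with the saddle point and the minima on both sides kept as optimised at B3LYP-D3(BJ)/def2-SVP, the barrier in electronic energy above the reactant at its lowest located minimum in the gas phase comes to 13.7 kcal/mol at B3LYP-D3(BJ)/def2-SVP, 16.0 kcal/mol at M06-2X/6-311+G(d,p), 16.8 kcal/mol at M06-2X/6-31G(d), 17.9 kcal/mol at PBE0-D3(BJ)/def2-SVP and 17.5 kcal/mol at ωB97M-V/def2-TZVP. Beside these values, going from B3LYP-D3(BJ)/def2-SVP to M06-2X/6-311+G(d,p)//B3LYP-D3(BJ)/def2-SVP, in electronic energy in the gas phase, raises the barrier, counted from the reactant at its lowest located minimum, by 2.3 kcal/mol. In the same way, going from B3LYP-D3(BJ)/def2-SVP to M06-2X/6-31G(d)//B3LYP-D3(BJ)/def2-SVP, in electronic energy in the gas phase, raises the barrier, counted from the reactant at its lowest located minimum, by 3.1 kcal/mol. Likewise, going from B3LYP-D3(BJ)/def2-SVP to PBE0-D3(BJ)/def2-SVP//B3LYP-D3(BJ)/def2-SVP, in electronic energy in the gas phase, raises the barrier, counted from the reactant at its lowest located minimum, by 4.2 kcal/mol.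

Continuum solvent comes last: going from the gas phase to a conductor-like polarizable continuum model of acetonitrile at B3LYP-D3(BJ)/def2-SVP, in electronic energy, raises the barrier, counted from the reactant at its lowest located minimum, by 2.3 kcal/mol. Also, going from the gas phase to the SMD (solvation model based on density) continuum model of acetonitrile at B3LYP-D3(BJ)/def2-SVP, in electronic energy, raises the barrier, counted from the reactant at its lowest located minimum, by 3.0 kcal/mol. For toluene, going from the gas phase to a conductor-like polarizable continuum model of toluene at B3LYP-D3(BJ)/def2-SVP, in electronic energy, raises the barrier, counted from the reactant at its lowest located minimum, by 1.3 kcal/mol. Finally, going from the gas phase to the SMD (solvation model based on density) continuum model of toluene at B3LYP-D3(BJ)/def2-SVP, in electronic energy, raises the barrier, counted from the reactant at its lowest located minimum, by 1.6 kcal/mol.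

Beyond the saddle point, the path leads to the diene and dinitrogen. The blind forecast of -48.0 kcal/mol for the reaction energy in electronic energy between the separate, relaxed molecules of the two sides at ωB97M-V/def2-TZVP//B3LYP-D3(BJ)/def2-SVP in the gas phase was 14.6 kcal/mol too low. The path has a reaction energy in electronic energy between the minima at the two ends of the path at ωB97M-V/def2-TZVP//B3LYP-D3(BJ)/def2-SVP in the gas phase that comes to -36.4 kcal/mol. It also has a reaction energy in electronic energy between the minima at the two ends of the path at B3LYP-D3(BJ)/def2-SVP in the gas phase that comes to -31.5 kcal/mol. The two products have a reaction energy in electronic energy between the separate, relaxed molecules of the two sides at ωB97M-V/def2-TZVP//B3LYP-D3(BJ)/def2-SVP in the gas phase that comes to -33.4 kcal/mol.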